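`COC[C:5]#[N+:4][CH-:8][C:7](C)=[O:1]`

What has to happen to C5-O1, C5-N4, C7-O1 and C8-C7 in `COC[C:5]#[N+:4][CH-:8][C:7](C)=[O:1]>>COC[c:5]1[n:4][cH:8][c:7](C)[o:1]1`? As drawn, from left to right, this step is a ring closure of a C-acyl nitrile ylide to an oxazole. On the left you have an open chain. C5 is triple-bonded to N4, which carries the formal plus charge, and N4 is joined to C8, which carries the formal minus charge and one hydrogen. C8 is joined to the carbonyl carbon C7, which bears a methyl group, and O1 is the carbonyl oxygen. What sits on C5? A methoxymethyl group. On the right you have the oxazole, a molecule with one five-membered ring and no formal charges. What do you have to make? C5-O1 forms, the one new bond as drawn, and no pair of atoms loses its bond outright. And the multiple bonds? C5-N4 goes from triple to double, C7-O1 drops to a single bond, and C8-C7 rises to a double bond. All energies are electronic energies in the gas phase; the two levels differ in how the energy is computed, not in the structures: the geometries are those of B3LYP-D3(BJ)/def2-SVP; a reaction energy is the difference between the reactant and the product, each at its lowest located minimum. This step's reaction energy is -36.5 kcal/mol at B3LYP-D3(BJ)/def2-SVP and -34.8 kcal/mol at B3LYP-D3(BJ)/def2-TZVP, a shift of +1.7 kcal/mol. For this class (54 counted steps), the median shift is +2.3 kcal/mol and eight of ten fall between +1.6 kcal/mol and +3.0 kcal/mol; among those counted, this step lies inside that span. For a further step in this class, the estimate of the reaction energy at B3LYP-D3(BJ)/def2-TZVP is the value at B3LYP-D3(BJ)/def2-SVP plus 2.3 kcal/mol; 0.7 kcal/mol is the margin, as far as that span reaches from the median; the margin is on the shift between the two levels alone, not on how accurate either level is. Worked on this step, -36.5 kcal/mol plus 2.3 kcal/mol makes -34.2 kcal/mol, against -34.8 kcal/mol at B3LYP-D3(BJ)/def2-TZVP, a gap of 0.6 kcal/mol, inside the margin; if the 2.3 kcal/mol is left out, the gap comes to 1.7 kcal/mol. This step's reaction energy is better taken from ωB97M-V/def2-TZVP, which on the same geometries gives -44.8 kcal/mol.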